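A: The step as drawn is `C/C(OC(C)C)=[C:4]1\[CH2:6][C:5](=O)[O:7]1>>CC(OC(C)C)=[C:4]=[CH2:6].O=[C:5]=[O:7]`. The reactant has a four-membered lactone ring. Its ring atoms are C4, C6, C5 and O7. C5 carries the carbonyl oxygen, C6 is a methylene, and C4 has an exocyclic double bond to a carbon bearing a methyl group and an isopropoxy group.

B: As drawn, from left to right, this step is a loss of carbon dioxide from a 4-alkylidene beta-lactone to an allene. Which bonds have to go?

A: C6-C5 breaks and O7-C4 breaks. C6-C4 rises to a double bond, and C4 ends up as the central carbon of the allene, with C6 as its methylene end. C5-O7 rises to a double bond, and C5 and O7 leave in carbon dioxide.

B: Two bonds break, then. Is there a stop between them on the way, and if the path has a sequence, which bond moves first?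

A: For what comes next, charges are IAO charges and bond orders are Wiberg bond orders in the IAO basis, at B3LYP-D3(BJ)/def2-SVP. Along the path the bonds change in one stage. Along the path O7-C4 changes before C6-C5.

B: How long are the two breaking bonds at the saddle point, starting from the ring?

A: The ring in the reactant has C6-C5 measuring 1.53 Å at the reactant end of the path and O7-C4 measuring 1.43 Å. The optimised saddle point has C6-C5 at 1.79 Å and O7-C4 at 2.22 Å at the transition state.

B: And how far has each come in bond order?

A: The bond order of C6-C5 at the transition state, 0.55, is larger than that of O7-C4, 0.17. C6-C5 stands at 42% of its change in bond order at the transition state, and O7-C4 stands at 82% of its change in bond order.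

B: What about the two bonds that stay, C6-C4 and C5-O7?

A: At the saddle point we find a bond order of 1.33 for C6-C4 and a bond order of 1.49 for C5-O7.

B: Where does that point lie between reactant and products?

A: The saddle point is late, and on average the two breaking bonds stand at 62% of their change in bond order at the transition state. The calculation assigns the step a synchronicity of 0.68 at the transition state.

B: What happens to the charges at the two ends of the stretching O7-C4 bond?

A: O7 carries a charge of -0.34 e on O7 at the reactant end of the path and then a charge of -0.53 e on O7 at the transition state. C4 carries a charge of 0.07 e on C4 at the reactant end of the path and then a charge of 0.10 e on C4 at the transition state.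

B: Now the energy. How high is the barrier?

A: From here on, what follows is electronic energy at ωB97M-V/def2-TZVP on geometries from B3LYP-D3(BJ)/def2-SVP in the gas phase, with each barrier counted from the minimum at the reactant end of the path, wherever nothing else is named. The climb comes out as a barrier of 51.9 kcal/mol at ωB97M-V/def2-TZVP//B3LYP-D3(BJ)/def2-SVP in the gas phase, in electronic energy, above the minimum at the reactant end of the path.

B: And where does the step end?

A: It ends with a -3.0 kcal/mol reaction energy at ωB97M-V/def2-TZVP//B3LYP-D3(BJ)/def2-SVP in the gas phase, in electronic energy, between the minima at the two ends of the path.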